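`C/[CH:2]=[CH:8]/[CH:4]=[CH:3]/Cl.C[CH:1]=[O:6]`

Notes to self on what "the barrier" means for this cycloaddition. Bonds to track: C2-C1 forms and C3-O6 forms. Alongside, C2-C8 drops to a single bond, C4-C3 drops to a single bond, C1-O6 drops to a single bond, and C8-C4 rises to a double bond. The partners are the diene `C/C=C/C=C/Cl` and the aldehyde `CC=O`, and the ring product is `C[C@H]1C=C[C@@H](Cl)O[C@@H]1C`. With labels the whole thing is `C/[CH:2]=[CH:8]/[CH:4]=[CH:3]/Cl.C[CH:1]=[O:6]>>C[C@H:2]1[CH:8]=[CH:4][C@@H:3](Cl)[O:6][C@@H:1]1C`. The reacting atoms make a ring of six atoms at the transition state, and the approach is exo.

There is one saddle point, yet several numbers can be quoted for it. How high is the climb in bare electronic energy? What does each thermal term do to it? How does the number move when the same geometries are handed to other functionals, or put in a continuum solvent?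

Convention before anything else: energies are given in electronic energy at ωB97M-V/def2-TZVP//B3LYP-D3(BJ)/def2-SVP in the gas phase, unless something else is named, and a barrier is counted from the separated molecules. For the reference value the calculation gives a 28.5 kcal/mol barrier in electronic energy above the separated molecules at ωB97M-V/def2-TZVP//B3LYP-D3(BJ)/def2-SVP in the gas phase.

Now the kind of energy, one rung at a time. With vibrational zero-point terms included, the same saddle point has a 30.8 kcal/mol barrier in electronic energy with zero-point energy above the separated molecules at ωB97M-V/def2-TZVP//B3LYP-D3(BJ)/def2-SVP in the gas phase. The thermal step after that leads to a 29.6 kcal/mol barrier in enthalpy above the separated molecules at ωB97M-V/def2-TZVP//B3LYP-D3(BJ)/def2-SVP in the gas phase. For the corrections themselves, going from electronic energy to electronic energy with zero-point energy at B3LYP-D3(BJ)/def2-SVP in the gas phase raises the barrier, counted from the separated molecules, by 2.4 kcal/mol. Likewise, going from electronic energy to enthalpy at B3LYP-D3(BJ)/def2-SVP in the gas phase raises the barrier, counted from the separated molecules, by 1.1 kcal/mol. The free energy is the next rung, computed as a 44.1 kcal/mol barrier in free energy (harmonic, 1 atm) above the separated molecules at ωB97M-V/def2-TZVP//B3LYP-D3(BJ)/def2-SVP in the gas phase. As a shift, going from electronic energy to free energy (harmonic, 1 atm) at B3LYP-D3(BJ)/def2-SVP in the gas phase raises the barrier, counted from the separated molecules, by 15.6 kcal/mol. Treating the low modes differently yields a 44.2 kcal/mol barrier in free energy (low modes after Grimme, 1 atm) above the separated molecules at ωB97M-V/def2-TZVP//B3LYP-D3(BJ)/def2-SVP in the gas phase.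

Then the standard state. For a free energy of dissolved species the standard state is a fixed reference concentration of one mole per litre for every solute, in place of the reference pressure used for a gas. Quoted on that basis, the optimised structures give a 42.2 kcal/mol barrier in free energy (harmonic, 1 M) above the separated molecules at ωB97M-V/def2-TZVP//B3LYP-D3(BJ)/def2-SVP in the gas phase. With both changes made, the result is a 42.3 kcal/mol barrier in free energy (low modes after Grimme, 1 M) above the separated molecules at ωB97M-V/def2-TZVP//B3LYP-D3(BJ)/def2-SVP in the gas phase.

Next the level of theory, geometries untouched: on the geometries optimised at B3LYP-D3(BJ)/def2-SVP, the saddle point's and those of the minima on both sides, the barrier in electronic energy above the separated molecules in the gas phase comes to 23.6 kcal/mol at B3LYP-D3(BJ)/def2-SVP, 31.6 kcal/mol at B3LYP/6-31G(d), 25.3 kcal/mol at M06-2X/6-31G(d), 24.1 kcal/mol at PBE0-D3(BJ)/def2-TZVP and 28.5 kcal/mol at ωB97M-V/def2-TZVP. Against the geometry's own level, set against B3LYP-D3(BJ)/def2-SVP, B3LYP/6-31G(d)//B3LYP-D3(BJ)/def2-SVP raises the barrier, counted from the separated molecules, by 7.9 kcal/mol, both in electronic energy in the gas phase. Next in line, set against B3LYP-D3(BJ)/def2-SVP, M06-2X/6-31G(d)//B3LYP-D3(BJ)/def2-SVP raises the barrier, counted from the separated molecules, by 1.6 kcal/mol, both in electronic energy in the gas phase. And set against B3LYP-D3(BJ)/def2-SVP, PBE0-D3(BJ)/def2-TZVP//B3LYP-D3(BJ)/def2-SVP moves the barrier, counted from the separated molecules, by 0.5 kcal/mol, which counts as about the same, both in electronic energy in the gas phase.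

Solvent models come at the end. For toluene, going from the gas phase to a conductor-like polarizable continuum model of toluene at B3LYP-D3(BJ)/def2-SVP, in electronic energy, moves the barrier, counted from the separated molecules, by 0.7 kcal/mol, which counts as about the same. With the other toluene model, going from the gas phase to the SMD (solvation model based on density) continuum model of toluene at B3LYP-D3(BJ)/def2-SVP, in electronic energy, raises the barrier, counted from the separated molecules, by 1.2 kcal/mol. For acetonitrile, going from the gas phase to a conductor-like polarizable continuum model of acetonitrile at B3LYP-D3(BJ)/def2-SVP, in electronic energy, raises the barrier, counted from the separated molecules, by 1.2 kcal/mol. Finally, going from the gas phase to the SMD (solvation model based on density) continuum model of acetonitrile at B3LYP-D3(BJ)/def2-SVP, in electronic energy, raises the barrier, counted from the separated molecules, by 1.2 kcal/mol.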